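Note to self, start from the drawing and its labels: `c1cncc([N+:2](=[CH2:4])[CH-:8]/[CH:3]=[CH:1]\[CH3:9])c1>>c1cncc([N:2]([CH3:4])/[CH:8]=[CH:3]\[CH:1]=[CH2:9])c1`. The step drawn here, read from left to right, is a [1,6] shift of hydrogen from a methyl group, cis to the dipole on the far carbon of the vinyl group, to the methylene end of a vinyl azomethine ylide, giving an N-methyl-1-aminodiene. In the reactant, N2 bears the formal plus charge and three groups: a pyridine ring, joined through a ring carbon with one carbon between it and the ring nitrogen; C4, a methylene carbon double-bonded to N2; and C8. C8 bears the formal minus charge and one hydrogen, and it is bonded to C3. C3 is double-bonded to C1, and each of these two carbons bears one hydrogen. C1 also carries C9, the methyl carbon, which holds H9 and two other hydrogens. In the step, H9-C9 breaks and H9-C4 forms. N2-C4 drops to a single bond, and so does C1-C3. C9-C1 rises to a double bond, and so does C3-C8. In the product both formal charges are gone, C4 is a methyl carbon on N2, and C9 is a methylene end. Measured from the reactant at its lowest located minimum, the two barriers share one level, B3LYP-D3(BJ)/def2-SVP in the gas phase, which also gave geometries and harmonic frequencies; in this class one molecule passes through the saddle point. Vibrations keep half a quantum each even at absolute zero: the zero-point energy; its change on the way to the saddle point goes into the barrier. A correction of -1.3 kcal/mol leads from this step's barrier of 5.2 kcal/mol in electronic energy to 3.9 kcal/mol with zero-point energy. 127 steps counted for the class: a median correction of -1.6 kcal/mol, four in five between -2.1 kcal/mol and -1.2 kcal/mol; this step's correction lies inside that range. On a further step of the class take 1.6 kcal/mol off the electronic barrier and keep a margin of 0.5 kcal/mol: that held in at least four of five counted steps. On this step the rule predicts 3.6 kcal/mol, the calculation finds 3.9 kcal/mol, 0.3 kcal/mol away, inside the margin.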